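Study notes on one saddle point, for later. Bonds to make in `C[C:9]#[N+:1][CH2-:3].CCO[CH:5]=[C:4](C)C>>CCO[C@H:5]1[CH2:3][N:1]=[C:9](C)[C:4]1(C)C`: C9-C4 and C3-C5. Nothing is drawn as breaking. C4-C5 drops to a single bond, and N1-C9 drops from a triple to a double bond. On the left, C3 is a methylene end with a formal minus charge, and N1 has the formal plus. C9 carries one methyl group, C4 carries two, and C5 bears the ethoxy group. The drawn product has a ring of five atoms: C3, N1, C9, C4 and C5. The formal charges are gone on the right.

As drawn, from left to right, this step is a 1,3-dipolar cycloaddition of a nitrile ylide to an alkene.

Open questions. How high is the barrier to this step? How far does that number differ from level to level? And what does the reaction energy come to at each of them?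

The saddle point and the minima on both sides were optimised at B3LYP-D3(BJ)/def2-SVP, and every other level in these notes is a single point on those structures. Unless something else is named, barriers are counted from the separated molecules and given in electronic energy, in the gas phase, at B3LYP-D3(BJ)/def2-SVP. The starting entry is a barrier of 8.8 kcal/mol at B3LYP-D3(BJ)/def2-SVP in the gas phase, in electronic energy, above the separated molecules. For the whole step, the calculation has a reaction energy of -67.1 kcal/mol at B3LYP-D3(BJ)/def2-SVP in the gas phase, in electronic energy, between the separate, relaxed molecules of the two sides.

Now the other levels, one name at a time. First stop is the level that shares its basis set with the geometry's own. Here the step has a barrier of 11.2 kcal/mol at ωB97X-D/def2-SVP//B3LYP-D3(BJ)/def2-SVP in the gas phase, in electronic energy, above the separated molecules. Its overall balance is a reaction energy of -77.0 kcal/mol at ωB97X-D/def2-SVP//B3LYP-D3(BJ)/def2-SVP in the gas phase, in electronic energy, between the separate, relaxed molecules of the two sides. As a shift, with B3LYP-D3(BJ)/def2-SVP as the reference, ωB97X-D/def2-SVP//B3LYP-D3(BJ)/def2-SVP gives a barrier, counted from the separated molecules, that is 2.4 kcal/mol higher, in electronic energy in the gas phase.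

The next level keeps that functional and swaps the basis set. Now the entry is a barrier of 11.7 kcal/mol at ωB97X-D/6-311+G(d,p)//B3LYP-D3(BJ)/def2-SVP in the gas phase, in electronic energy, above the separated molecules. The overall balance comes out as a reaction energy of -75.7 kcal/mol at ωB97X-D/6-311+G(d,p)//B3LYP-D3(BJ)/def2-SVP in the gas phase, in electronic energy, between the separate, relaxed molecules of the two sides. As a shift, with B3LYP-D3(BJ)/def2-SVP as the reference, ωB97X-D/6-311+G(d,p)//B3LYP-D3(BJ)/def2-SVP gives a barrier, counted from the separated molecules, that is 2.9 kcal/mol higher, in electronic energy in the gas phase.

Two levels remain, each with a functional of its own. One of them brings a barrier of 9.7 kcal/mol at PBE0-D3(BJ)/def2-TZVP//B3LYP-D3(BJ)/def2-SVP in the gas phase, in electronic energy, above the separated molecules. The step overall stands at a reaction energy of -73.5 kcal/mol at PBE0-D3(BJ)/def2-TZVP//B3LYP-D3(BJ)/def2-SVP in the gas phase, in electronic energy, between the separate, relaxed molecules of the two sides. For the shift, with B3LYP-D3(BJ)/def2-SVP as the reference, PBE0-D3(BJ)/def2-TZVP//B3LYP-D3(BJ)/def2-SVP moves the barrier, counted from the separated molecules, by no more than 0.9 kcal/mol, in electronic energy in the gas phase: the two values count as about the same.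

The last name on my list is the Minnesota one, and its single point has a barrier of 12.2 kcal/mol at M06-2X/def2-TZVP//B3LYP-D3(BJ)/def2-SVP in the gas phase, in electronic energy, above the separated molecules. For the step overall, it has a reaction energy of -71.3 kcal/mol at M06-2X/def2-TZVP//B3LYP-D3(BJ)/def2-SVP in the gas phase, in electronic energy, between the separate, relaxed molecules of the two sides. Last shift to note down: with B3LYP-D3(BJ)/def2-SVP as the reference, M06-2X/def2-TZVP//B3LYP-D3(BJ)/def2-SVP gives a barrier, counted from the separated molecules, that is 3.4 kcal/mol higher, in electronic energy in the gas phase.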